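The ring of atoms in which the bonds change can be picked out of the reaction as drawn: `Cl[C:5]#[N+:7][O-:8].CCN(C)[C:1]#[N:9]>>CCN(C)[c:1]1[o:8][n:7][c:5](Cl)[n:9]1`. At the saddle point the reacting atoms form a ring of five: C5, N7, O8, C1 and N9. The step drawn here, read from left to right, is a 1,3-dipolar cycloaddition of a nitrile oxide to a nitrile.

The nitrile oxide is a chain of four atoms. Chlorine sits on C5, C5 is joined to N7 by a triple bond, and N7 carries O8 by a single bond. As drawn, N7 bears a formal positive charge and O8 a formal negative charge. The nitrile and the product are drawn with no formal charge on any atom. In the nitrile, C1 is joined to N9 by a triple bond, and N9 is a terminal atom, bonded to C1 alone. C1 also carries a third nitrogen, which has no label and bears one ethyl group and one methyl group.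

Two bonds form, each joining an atom of one molecule to an atom of the other. C5-N9 forms between the carbon that carries chlorine and the terminal nitrogen of the nitrile. O8-C1 forms between the oxygen and the nitrile carbon that carries the amino nitrogen. C5-N7 drops from the triple bond drawn in the reactant to a bond of the new ring, and N9-C1 drops from its triple bond to a ring bond as well. The chlorine on C5 and the ethyl and methyl groups on the amino nitrogen stay as drawn.

The product holds a new five-membered ring, closed by the two new bonds: C5 bears the chlorine between two ring nitrogens, and C1 bears the amino group between O8 and N9.

In this class two molecules meet at the saddle point; level, geometries and harmonic frequencies: B3LYP-D3(BJ)/def2-SVP; ideal gases, 298.15 K, 1 atm each; barriers count from the separated molecules. Added here are the changes in zero-point energy and thermal enthalpy and the entropy term, which is minus the temperature times the change in entropy. 5.0 kcal/mol in electronic energy, 18.4 kcal/mol in free energy: a correction of +13.4 kcal/mol. The entropy term alone comes to +13.5 kcal/mol: at the saddle point two molecules move as one unit, and free motion has turned into vibration. In the 56 reactions counted for this class the median correction is +12.7 kcal/mol, four in five from +11.7 kcal/mol to +13.6 kcal/mol; here it lies inside that range. Among these reactions a correction of +12.7 kcal/mol brought the electronic barrier to the one in free energy, within a margin of 1.0 kcal/mol, in at least four cases in five. Here: 5.0 kcal/mol plus 12.7 kcal/mol makes 17.7 kcal/mol, against 18.4 kcal/mol computed: 0.7 kcal/mol apart, inside the margin.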